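I start with the drawing. `[CH2:1]=[C:7](C)[CH:6]1N[CH:4]1N` has a three-membered ring made of C4, C6 and one nitrogen. C4 carries an amino group. C6 carries C7, and C7 bears a methyl group and the methylene end C1. The partner is `[H][H]`, and its two hydrogens are Ha and Hb.

Now the bonds. Ha-Hb breaks. C4-C6 breaks, so the three-membered ring opens. C4-Ha forms, and C1-Hb forms. C1-C7 drops to a single bond. C7-C6 rises to a double bond. That gives the open chain `CC(C)=CNCN`. At the saddle point the reacting atoms form a ring of six atoms.

The saddle point and the minima on both sides were optimised at B3LYP-D3(BJ)/def2-SVP. Every other level is a single point on those geometries. I have three questions. How high is the barrier at the level of the geometries? What do the other levels give? How far does each one stand from that first number?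

I fix the convention now: the level is B3LYP-D3(BJ)/def2-SVP in the gas phase and the energies are given in electronic energy, unless something else is named; a barrier is counted from the separated molecules. The calculation finds a 51.7 kcal/mol barrier in electronic energy above the separated molecules at B3LYP-D3(BJ)/def2-SVP in the gas phase.

Next I keep the basis set and take the level without the dispersion term. This single point gives a 56.5 kcal/mol barrier in electronic energy above the separated molecules at B3LYP/def2-SVP//B3LYP-D3(BJ)/def2-SVP in the gas phase.

The remaining level has another functional and another basis set. Here I get a 64.5 kcal/mol barrier in electronic energy above the separated molecules at M06-2X/def2-TZVP//B3LYP-D3(BJ)/def2-SVP in the gas phase.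

Now the shifts, in the same order. I take the level with the same basis set again.

Set against B3LYP-D3(BJ)/def2-SVP, B3LYP/def2-SVP//B3LYP-D3(BJ)/def2-SVP raises the barrier, counted from the separated molecules, by 4.8 kcal/mol, both in electronic energy in the gas phase.

Then I turn to the remaining level.

Set against B3LYP-D3(BJ)/def2-SVP, M06-2X/def2-TZVP//B3LYP-D3(BJ)/def2-SVP raises the barrier, counted from the separated molecules, by 12.8 kcal/mol, both in electronic energy in the gas phase.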